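`C[N:6]([CH2:8][CH:1]=[CH2:7])[C:2](c1ccccn1)=[CH2:3]>>C/[N:6]=[C:2](\c1ccccn1)[CH2:3][CH2:7][CH:1]=[CH2:8]`

`C[N:6]([CH2:8][CH:1]=[CH2:7])[C:2](OC(F)(F)F)=[CH2:3]>>C/[N:6]=[C:2](\OC(F)(F)F)[CH2:3][CH2:7][CH:1]=[CH2:8]`

The pair shown is made of two reactions of a single class: from left to right as drawn, a Claisen-type [3,3]-sigmatropic rearrangement of an allyl vinyl or allyl aryl ether, sulfide or amine each time.

The two reactions differ at one atom, C2: it carries a 2-pyridyl ring, bound through the ring carbon beside the ring nitrogen, in the 2-pyridyl member, and a trifluoromethoxy group, bound through its oxygen, in the trifluoromethoxy member. On the left-hand side of each reaction stands a tertiary amine: N6 bears a methyl group, an allyl chain running C8, C1, C7, and a vinyl unit made of C2 and C3. On the right-hand side of each stands an imine of N6 and C2, and C2 carries a four-carbon chain running C3, C7, C1, C8, with its double bond between C1 and C8. The right-hand side of both has a new bond, C3-C7, and N6-C8 is lost. C2-N6 rises to a double bond, and C8-C1 rises to a double bond. C3-C2 drops to a single bond, and C1-C7 drops to a single bond. In both members, on both sides, the changed group sits directly on C2, an atom whose bonds change, next to N6 and C3.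

Which member has the lower, that is the more negative, reaction energy is said only for differences above 1.0 kcal/mol; a reaction energy is, for both members, the difference between the reactant and the product, each at its lowest located minimum, left-hand side subtracted from right-hand side; at neither level is a structure relaxed again: reactants and products stand as optimised at B3LYP-D3(BJ)/def2-SVP; neither the kind of energy nor the medium changes: each number is an electronic reaction energy in the gas phase.

The 2-pyridyl member's reaction energy at B3LYP-D3(BJ)/def2-SVP amounts to -5.2 kcal/mol, the trifluoromethoxy member's to -10.6 kcal/mol; the trifluoromethoxy member's reaction energy is the lower of the two, by 5.4 kcal/mol.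

The 2-pyridyl member has a reaction energy of -6.6 kcal/mol at ωB97M-V/def2-TZVP, the trifluoromethoxy member one of -12.3 kcal/mol; the trifluoromethoxy member's reaction energy is the lower of the two, by 5.7 kcal/mol.

Run the trifluoromethoxy member's reaction forwards and the 2-pyridyl member's backwards, on paper: the energy of that exchange is the trifluoromethoxy member's reaction energy less the 2-pyridyl member's.

On going from B3LYP-D3(BJ)/def2-SVP to ωB97M-V/def2-TZVP the reaction energy of the 2-pyridyl member shifts by -1.4 kcal/mol, the one of the trifluoromethoxy member by -1.7 kcal/mol; with its sign, the difference is -5.4 kcal/mol before and -5.7 kcal/mol after the change, 0.3 kcal/mol apart.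

For 1,459 pairs from 1,490 reactions of the class, by size, reaction energies shift by 1.1 kcal/mol in the median and differences change by 0.7 kcal/mol; eight in ten differences change by no more than 1.5 kcal/mol; 1,071 pairs can be ranked at B3LYP-D3(BJ)/def2-SVP, and at ωB97M-V/def2-TZVP the ranking is unchanged in 929, reversed in 1 and lost, as too close, in 141; this pair was itself counted.

Looking ahead to the next pair of this class, estimate the difference at ωB97M-V/def2-TZVP by the one at B3LYP-D3(BJ)/def2-SVP; eight times out of ten the two lie within 1.5 kcal/mol; of the 1,071 ranked pairs the ranking survives in 929; the 0.7 kcal/mol of a difference compares with 1.1 kcal/mol for a reaction energy on its own: larger, though not double; whether either level is right in itself, these counts do not say.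

For this pair the rule is off by 0.3 kcal/mol, a miss within the 1.5 kcal/mol that covers eight pairs in ten; the trifluoromethoxy member stays the lower member, at B3LYP-D3(BJ)/def2-SVP and at ωB97M-V/def2-TZVP.

How often such an estimate holds was counted on some computed cases of the class; for further cases it may hold less often.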